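`COc1ccc([S@@:2](=O)[O:1][CH2:7][C:9]#[C:4]C)cc1`

The bonds to be made and broken are C4-S2, which forms, and C7-O1, which breaks, in the reaction `COc1ccc([S@@:2](=O)[O:1][CH2:7][C:9]#[C:4]C)cc1>>COc1ccc([S:2](=O)([C:4](C)=[C:9]=[CH2:7])=[O:1])cc1`. The step drawn here, read from left to right, is a [2,3] rearrangement of a propargyl sulfinate to an allenyl sulfone. The reactant is `C[C:4]#[C:9][CH2:7][O:1][S@:2](=O)c1ccc(OC)cc1`. Its S2 carries a para-methoxyphenyl group, one doubly bonded oxygen and O1, and the drawing gives this sulfur a defined configuration. O1 is singly bonded to S2 and links it to C7, a methylene carbon with two hydrogens. C7 is joined to C9, and C9 is joined to C4 by a triple bond; C4 bears a methyl group. The product is `[CH2:7]=[C:9]=[C:4](C)[S:2](=O)(=[O:1])c1ccc(OC)cc1`, in which S2 holds the aryl group, two doubly bonded oxygens and C4, and the drawing marks no configuration at sulfur. C4 lies two atoms along the carbon chain from C7, and the reacting atoms S2, O1, C7, C9 and C4 form a ring of five atoms at the saddle point. O1-S2 rises to a double bond. C9-C7 rises to a double bond as well. C4-C9, a triple bond in the reactant, becomes a double bond. C9 then carries two double bonds, one to C4 and one to C7. In the allene, C4 bears the methyl group and S2, and C7 is a terminal methylene group.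

All barriers rest on electronic energies from B3LYP-D3(BJ)/def2-SVP; a barrier is counted from the reactant at its lowest located minimum; the structures are the gas-phase ones throughout, and a solvent model is laid on them in single-point calculations. In the gas phase this step's barrier is 32.8 kcal/mol; in a conductor-like polarizable continuum model of toluene it is 32.1 kcal/mol, a shift of -0.7 kcal/mol with the change of medium. Across the 85 steps counted in this class, the median of the shifts is -1.0 kcal/mol, and -1.6 kcal/mol to -0.7 kcal/mol is the span of eight in ten; this step is not one of the counted; it lies at the upper edge of that span. For a further step that belongs to this class, take 1.0 kcal/mol off the value in the gas phase, and the result estimates that step's barrier in the conductor-like model of toluene; the margin on that is 0.6 kcal/mol, the farthest that the span runs from its median; the margin is as wide as the shift scatters in the class and says nothing of a model's accuracy; at 0.6 kcal/mol the margin is over half of the median's 1.0 kcal/mol: the rule says which way the barrier shifts rather than how far. Taking this step as the case, 32.8 kcal/mol less 1.0 kcal/mol is 31.8 kcal/mol; the barrier computed in the conductor-like model of toluene is 32.1 kcal/mol, so that 0.3 kcal/mol lies between the two, inside the margin; with nothing taken off the gap would be 0.7 kcal/mol. Oxidised sulfur needs a larger basis than def2-SVP. This step's gas-phase barrier is better taken from ωB97M-V/def2-TZVP, which on the same geometries gives 27.6 kcal/mol.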